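`Fc1cc(F)cc(/[CH:4]=[CH:3]\[CH2:9][N:1]=[N+:5]=[N-:8])c1`

N8-C4 has to be made and N1-C9 has to be broken in `Fc1cc(F)cc(/[CH:4]=[CH:3]\[CH2:9][N:1]=[N+:5]=[N-:8])c1>>Fc1cc(F)cc([C@H:4]([N:8]=[N+:5]=[N-:1])[CH:3]=[CH2:9])c1`.

The step drawn here, read from left to right, is a [3,3]-sigmatropic shift of an allylic azide (Winstein rearrangement).

What is the molecule on the left? It is an open-chain allylic azide. Its azide chain runs N1, N5, N8 and is tied to the methylene carbon C9 through N1. N8 is the free end of that chain and carries the formal negative charge, while N5 carries the formal positive charge. C3 links C9 to C4, and C3-C4 is the double bond of the reactant, drawn cis: the aryl ring on C4 and the methylene carbon C9 on C3 stand on the same side of it.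

What is the molecule on the right? It is again an allylic azide, now tied to C4 through N8. N1 is the free end of the chain in the product and carries the formal negative charge there. C9 has become the terminal methylene carbon of a vinyl group.

What becomes of the three-carbon unit? C3-C4 drops to a single bond, and C9-C3 rises to a double bond.

What sits at the reacting carbons? The aryl ring, a phenyl ring with two fluorine atoms meta to the chain, stands on C4. In the product C4 is a stereocentre, drawn as a single configuration.

In this class one molecule becomes another; geometries, harmonic frequencies and energies are all computed at B3LYP-D3(BJ)/def2-SVP in the gas phase; both reaction energies are differences between the reactant and the product, each at its lowest located minimum, product side less reactant side.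

In electronic energy the reaction energy is 2.6 kcal/mol, with zero-point energy 1.7 kcal/mol: this step's correction comes to -0.9 kcal/mol.

The correction is a change in zero-point energy, the energy that every vibration keeps even at absolute zero: as many molecules leave as entered, and what changes is how stiff the vibrations are.

Over 14,077 computed steps of every class in which one molecule becomes another (up to 26 non-hydrogen atoms), around a median of 0.0 kcal/mol, four in five of the corrections lie from -0.9 kcal/mol to +1.8 kcal/mol; a step of an unknown class can go by its electronic reaction energy alone, give or take 1.8 kcal/mol.

Among 108 counted steps of this class the median correction is -0.5 kcal/mol; -0.9 kcal/mol to -0.3 kcal/mol holds four in five; this step's own correction lies at the lower end of that range.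

The reaction energy with zero-point energy of a further step of this class is estimated by its electronic reaction energy less 0.5 kcal/mol, the margin being 0.4 kcal/mol (how far that range reaches from its median); a margin here is on the correction alone, not on the reaction energy's own accuracy.

This step by the coarser rule: 2.6 kcal/mol unchanged, against 1.7 kcal/mol from the calculation, a gap of 0.9 kcal/mol, inside that rule's margin of 1.8 kcal/mol.

The class's rule on this step: 2.6 kcal/mol less 0.5 kcal/mol gives 2.1 kcal/mol, 0.4 kcal/mol from the computed 1.7 kcal/mol, inside the class's margin of 0.4 kcal/mol; of the two the class's rule lands nearer.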